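`N#C[C:6]([CH:3]=[CH2:9])=[CH2:7].C/[CH:1]=[CH:4]/C#N`

I start with the bonds. C9-C4 forms. C7-C1 forms. These two links join the diene `[CH2:9]=[CH:3][C:6](=[CH2:7])C#N` to the alkene `C/[CH:1]=[CH:4]/C#N`. Inside the diene, C9-C3 drops to a single bond. C6-C7 drops to a single bond. Between them, C3-C6 rises to a double bond. In the alkene, C4-C1 drops to a single bond.

I check the groups. C6 carries a cyano group. C4 carries a cyano group. C1 carries a methyl group. C9 and C7 are the methylene ends of the diene. The product `C[C@H]1CC(C#N)=CC[C@@H]1C#N` is a ring of six carbons with one double bond left in it. Written with labels, the whole step is `N#C[C:6]([CH:3]=[CH2:9])=[CH2:7].C/[CH:1]=[CH:4]/C#N>>C[C@H:1]1[CH2:7][C:6](C#N)=[CH:3][CH2:9][C@@H:4]1C#N`.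

Now the saddle point. There the reacting atoms form a ring of six atoms, and the approach is exo. The saddle point and the minima on both sides were optimised at B3LYP-D3(BJ)/def2-SVP in the gas phase. Every other level is a single point on those geometries.

What do I want to know? How high is the barrier? By how much does that number differ when I read it at another level? Which way does each shift go?

I need a convention for the energies: unless something else is named, an energy here is an electronic energy at B3LYP-D3(BJ)/def2-SVP in the gas phase, and a barrier is counted from the separated molecules.

Shifts come before barriers. I take the other levels one name at a time. I open the round here: set against B3LYP-D3(BJ)/def2-SVP, B3LYP/def2-SVP//B3LYP-D3(BJ)/def2-SVP raises the barrier, counted from the separated molecules, by 9.9 kcal/mol, both in electronic energy in the gas phase. I move on to the second of them: set against B3LYP-D3(BJ)/def2-SVP, B3LYP-D3(BJ)/def2-TZVP//B3LYP-D3(BJ)/def2-SVP raises the barrier, counted from the separated molecules, by 3.3 kcal/mol, both in electronic energy in the gas phase. I take another name: set against B3LYP-D3(BJ)/def2-SVP, PBE0-D3(BJ)/def2-SVP//B3LYP-D3(BJ)/def2-SVP lowers the barrier, counted from the separated molecules, by 1.9 kcal/mol, both in electronic energy in the gas phase. The next name comes up: set against B3LYP-D3(BJ)/def2-SVP, ωB97X-D/def2-SVP//B3LYP-D3(BJ)/def2-SVP raises the barrier, counted from the separated molecules, by 4.2 kcal/mol, both in electronic energy in the gas phase. One level remains: set against B3LYP-D3(BJ)/def2-SVP, ωB97M-V/def2-TZVP//B3LYP-D3(BJ)/def2-SVP raises the barrier, counted from the separated molecules, by 6.8 kcal/mol, both in electronic energy in the gas phase.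

Now the barriers themselves, in the same order. The saddle point stands as a 13.1 kcal/mol barrier in electronic energy above the separated molecules at B3LYP-D3(BJ)/def2-SVP in the gas phase. The single point that comes next yields a 23.0 kcal/mol barrier in electronic energy above the separated molecules at B3LYP/def2-SVP//B3LYP-D3(BJ)/def2-SVP in the gas phase. Then I read a 16.4 kcal/mol barrier in electronic energy above the separated molecules at B3LYP-D3(BJ)/def2-TZVP//B3LYP-D3(BJ)/def2-SVP in the gas phase. The next name returns an 11.2 kcal/mol barrier in electronic energy above the separated molecules at PBE0-D3(BJ)/def2-SVP//B3LYP-D3(BJ)/def2-SVP in the gas phase. After that I have a 17.3 kcal/mol barrier in electronic energy above the separated molecules at ωB97X-D/def2-SVP//B3LYP-D3(BJ)/def2-SVP in the gas phase. I close the series with a 19.9 kcal/mol barrier in electronic energy above the separated molecules at ωB97M-V/def2-TZVP//B3LYP-D3(BJ)/def2-SVP in the gas phase.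

The reaction energies get their own pass. How do the two sides of the step compare in energy? I begin with a reaction energy of -45.1 kcal/mol in electronic energy between the separate, relaxed molecules of the two sides at B3LYP-D3(BJ)/def2-SVP in the gas phase. Next in line is a reaction energy of -37.3 kcal/mol in electronic energy between the separate, relaxed molecules of the two sides at B3LYP/def2-SVP//B3LYP-D3(BJ)/def2-SVP in the gas phase. Then I note a reaction energy of -38.2 kcal/mol in electronic energy between the separate, relaxed molecules of the two sides at B3LYP-D3(BJ)/def2-TZVP//B3LYP-D3(BJ)/def2-SVP in the gas phase. The fourth entry is a reaction energy of -55.3 kcal/mol in electronic energy between the separate, relaxed molecules of the two sides at PBE0-D3(BJ)/def2-SVP//B3LYP-D3(BJ)/def2-SVP in the gas phase. The fifth is a reaction energy of -53.0 kcal/mol in electronic energy between the separate, relaxed molecules of the two sides at ωB97X-D/def2-SVP//B3LYP-D3(BJ)/def2-SVP in the gas phase. The sixth is a reaction energy of -46.8 kcal/mol in electronic energy between the separate, relaxed molecules of the two sides at ωB97M-V/def2-TZVP//B3LYP-D3(BJ)/def2-SVP in the gas phase.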